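The step is drawn as `Clc1cccc(CC[S@@H+:3][SiH2-:8])c1>>Clc1cccc(CC[S:3][SiH3:8])c1`. The step drawn here, read from left to right, is a shift of a hydrogen from sulfur to silicon in the Lewis adduct of a silylene with a single thiol molecule, the second half of the insertion into the S-H bond, computed in the gas phase. The bond to be made is Si8-H3 and the bond to be broken is S3-H3; H3 passes from S3 to Si8. The reactant carries two formal charges on adjacent atoms, a positive one on S3 and a negative one on Si8, and its net charge is zero. S3 bears three substituents: H3, Si8 and a two-carbon chain of methylene groups. The other end of that chain is attached to a benzene ring, which carries a chlorine meta to the chain. Si8 bears two hydrogens besides its bond to S3. In the product S3 has two substituents, the chain and Si8, and Si8 bears three hydrogens, the former H3 among them. Neither atom has a formal charge there, and the product is a neutral sulfide with a silyl group on sulfur. A barrier is counted from the reactant at its lowest located minimum; the level is B3LYP-D3(BJ)/def2-SVP throughout, and the kind of energy is electronic; a solvent model enters by single points alone, on the geometries optimised in the gas phase. This step's barrier is 15.6 kcal/mol in the gas phase and 17.9 kcal/mol in a conductor-like polarizable continuum model of toluene, a shift of +2.3 kcal/mol with the change of medium. With 141 steps of this class counted, this change of medium moves the barrier by +2.0 kcal/mol in the median; +1.5 kcal/mol to +2.4 kcal/mol covers eight of ten steps; this step belongs to those counted and lies within that span. As for a further step of this class, the barrier in the gas phase plus 2.0 kcal/mol serves as the estimate of the one in the conductor-like model of toluene; the margin on that is 0.5 kcal/mol (so far does the span reach from its median); that margin is on the change of medium alone. With this step's own numbers the rule reads 15.6 kcal/mol plus 2.0 kcal/mol, or 17.6 kcal/mol, beside 17.9 kcal/mol computed in the conductor-like model of toluene, a distance of 0.3 kcal/mol, inside the margin; with nothing added the gap would be 2.3 kcal/mol.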